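`[CH:7]#[N+:1][O-:3].C=CC(=O)[CH:5]=[CH2:2]`

Two new bonds have to be made, C7-C2 and O3-C5, and nothing is broken outright in `[CH:7]#[N+:1][O-:3].C=CC(=O)[CH:5]=[CH2:2]>>C=CC(=O)[C@H:5]1[O:3][N:1]=[CH:7][CH2:2]1`. Two other bonds give up order as drawn: C7-N1 drops from a triple to a double bond, and C2-C5 drops to a single bond.

The partner on the left, `[CH:7]#[N+:1][O-:3]`, is a nitrile oxide. Its carbon C7 carries one hydrogen and is triply bonded to N1, which bears a formal plus charge, and O3 on N1 bears a formal minus charge. The partner on the right, `C=CC(=O)[CH:5]=[CH2:2]`, is divinyl ketone: a carbonyl group with a vinyl group on each side. One of those vinyl groups takes part. Its inner carbon C5 is attached to the carbonyl carbon, and its outer carbon C2 is the methylene end.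

The nitrile oxide has two ends, C7 and O3, and the vinyl group has two ends, C2 and C5, so there are two ways of pairing them. The way drawn here joins C7 to the methylene end C2, and O3 to C5, the carbon attached to the carbonyl.

The product `C=CC(=O)[C@@H:5]1[CH2:2][CH:7]=[N:1][O:3]1` has a ring of five atoms as drawn: C5, O3, N1, C7 and C2. C7 keeps its hydrogen and now has a double bond to N1. C2 has become a ring methylene, and C5 is a ring carbon with one hydrogen, O3 and the acyl group on it. The formal charges on N1 and O3 are gone from the drawing. The carbonyl and the second vinyl group come through untouched, hanging from C5 as an acryloyl group.

At the transition state of this step the carbonyl group is s-cis to the reacting double bond, and the reacting atoms form a ring of five atoms. How high is that saddle point?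

Each number in a solvent rests on single points at the gas-phase geometries, in electronic energy at B3LYP-D3(BJ)/def2-SVP, and is set against the gas phase; the barrier is counted from the complex of the two partners; up to 0.5 kcal/mol counts as about the same. The calculation gives this step a barrier of 10.9 kcal/mol in the gas phase. The conductor-like model lowers the barrier by 0.3 kcal/mol in acetonitrile and lowers it by 0.1 kcal/mol in toluene: both count as about the same as in the gas phase. SMD lowers the barrier by 0.7 kcal/mol in acetonitrile and lowers it by 0.3 kcal/mol in toluene: the second counts as about the same as in the gas phase. Which of the two continuum models is used, the conductor-like one or SMD, moves the barrier by no more than 0.5 kcal/mol for either solvent. The charges are IAO charges. The labelled atoms are C7, N1 and O3 of the nitrile oxide and C5 and C2 of the reacting vinyl group, with C7-C2 and O3-C5 as the new bonds, while C7-N1 drops to a double bond and C2-C5 drops to a single bond. At the transition state the labelled atoms bear 0.19 e less charge, signs aside, than at the reactant end of the path. Of every 100 steps computed alike whose labelled atoms bear over 0.10 e less charge, signs aside, at the transition state, acetonitrile in the conductor-like model lowers the barrier in 31, leaves it about the same in 36 and raises it in 33: this step is one of the 36 with about the same barrier; in SMD acetonitrile lowers this step's barrier.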